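I read the structures as drawn. One reactant is `N=[C:7](N)[NH2:8]`. Its carbon C7 carries three nitrogens, one of them by a double bond, and N8 is one of the two amino groups. The other reactant is `C/[CH:9]=[CH:5]\N`. Here C5 and C9 share a double bond, C5 bears an amino group, and C9 bears a methyl group. The product is `[H]/N=[C:7](\N)[CH:5](N)[CH:9](C)[NH2:8]`, one molecule.

What has to change? C5-C7 forms. C9-N8 forms. C7-N8 breaks. C5-C9 is drawn double in the reactant and single in the product. The four atoms C7, N8, C9 and C5 make a ring of four at the saddle point.

What would one expect from that alone? The forecaster reasoned that swapping a single bond and a double bond for two new single bonds in a ring this small should overlap poorly and should be costly. It argued that the amino group on C5 should polarise the alkene against the bonds required here. It thought the three-nitrogen carbon would give up part of its delocalisation, and that the product should offer nothing in return. The forecaster expected both new bonds to be only partly made, with the carbon-carbon contact the longer one. The forecaster reasoned that the lone pair on nitrogen could reach in sooner, so it expected C9-N8 to have progressed further in bond order than C5-C7.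

The RGD1 data set gives the saddle point and the energies: electronic energies at B3LYP-D3/TZVP in the gas phase, each side as the set optimised it, each molecule on its own. Ours, on the set's geometries, are the bond orders (Wiberg, IAO basis) and the IAO charges, at B3LYP-D3(BJ)/def2-SVP. The set assigned the saddle point to this reaction with a trained classifier, and it reports no path followed from it at a DFT level.

Now the geometry. The saddle point shows 2.07 Å for C5-C7 and 1.85 Å for C9-N8 and 1.52 Å for C7-N8 at the transition state. On the carbon-carbon contact: the forecast of 2.15 Å for C5-C7 is 0.08 Å longer than the calculated value and counts as a hit. On the carbon-nitrogen contact: the forecast of 1.95 Å for C9-N8 is 0.10 Å longer than the calculated value and counts as a hit.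

How far has each bond come? For the two new bonds, C5-C7 stands at 41% of its change in bond order, and C9-N8 stands at 52% of its change in bond order. On these two bonds: the blind forecast that C9-N8 would be further along than C5-C7 at the transition state has the numbers leaning in its favour: they put C9-N8 ahead, though not by enough on every measure for a firm call. For the bond to be given up, C7-N8 stands at 23% of its change in bond order at the transition state. I commit to one comparison: C9-N8 is further along than C7-N8 at the transition state. The alkene bond shows a C5-C9 bond order of 1.22 at the transition state. Where does the saddle point sit overall? The calculation says that this is an early transition state.

How is the charge spread over the ring? The calculation gives a charge of 0.32 e on C7 at the transition state and a charge of -0.22 e on C5.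

Now the energies. How high is the climb? The calculation gives a barrier above the separate reactants that comes to 70.4 kcal/mol. On that height: the blind forecast of 52.0 kcal/mol for the barrier lies 18.4 kcal/mol under the calculated value. Comparing the two sides, the calculation gives a reaction energy of -8.1 kcal/mol. For the way back it gives a 78.5 kcal/mol reverse barrier above the product.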